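`C[C:4](C)=[C:3]=O.Cl[C:9]#[CH:8]`

What changes in this step, bond by bond, and what correction should I carry to a further step of its class?

Start with the groups at the reacting atoms. Two methyl groups sit on C4 of the ketene `C[C:4](C)=[C:3]=O`, and its neighbour C3 carries the oxygen. The alkyne `Cl[C:9]#[CH:8]` has a chlorine on C9 and a hydrogen on C8. The product side holds one molecule, the cyclobutenone `C[C:4]1(C)[C:3](=O)[C:9](Cl)=[CH:8]1`.

The step drawn here, read from left to right, is a [2+2] cycloaddition of a ketene with an alkyne to a cyclobutenone.

Two bonds are new on the product side: C4-C8 and C3-C9. Each joins a carbon of the ketene to a carbon of the alkyne. The drawn product has a four-membered ring, made of C3, C4, C8 and C9. C4-C3, double in the ketene, drops to a single bond. C9-C8, triple in the alkyne, is drawn double in the product. No bond is lost outright.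

Each reaction energy is the difference between the separate, relaxed molecules of the two sides: what the product side has, less what the reactant side has; geometries, harmonic frequencies and energies are all computed at B3LYP-D3(BJ)/def2-SVP in the gas phase; the class is one in which two molecules become one.

This step's reaction energy: -52.1 kcal/mol in electronic energy, -48.4 kcal/mol with zero-point energy; the correction is +3.7 kcal/mol.

Zero-point energy is what vibrations hold even at absolute zero; where two molecules join, part of their translation and rotation turns into new vibrations, which add to the product side's zero-point energy.

Over 22,029 computed steps of every class in which two molecules become one (up to 28 non-hydrogen atoms), the corrections centre on a median of +4.5 kcal/mol, with four in five between +3.4 kcal/mol and +5.6 kcal/mol; where no class is known, add 4.5 kcal/mol to the electronic reaction energy and keep a margin of 1.1 kcal/mol. That count is mostly of cycloadditions, though, and a whole class of any kind can lie outside its margin.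

In this one class 76 steps are counted: median correction +4.0 kcal/mol, four fifths of them between +3.5 kcal/mol and +5.2 kcal/mol; the step told here stands inside that range.

The reaction energy with zero-point energy of a further step of this class is estimated by its electronic reaction energy plus 4.0 kcal/mol, the margin being 1.2 kcal/mol (how far that range reaches from its median); the two margins come from how far the corrections scatter; the error of the level itself is in neither.

For this step the count of molecules alone leads to -47.6 kcal/mol, the calculation to -48.4 kcal/mol: a gap of 0.8 kcal/mol, inside the count's margin of 1.1 kcal/mol.

The class's rule yields -52.1 kcal/mol plus 4.0 kcal/mol, that is -48.1 kcal/mol, and leaves 0.3 kcal/mol to the computed -48.4 kcal/mol: inside the class's margin of 1.2 kcal/mol; the nearer estimate is the class's.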